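`c1ccc(O[C:3](=[CH2:8])[CH2:7][S:2][C:1]#[N:5])cc1>>c1ccc(O[C:3]([CH2:8][N:5]=[C:1]=[S:2])=[CH2:7])cc1`

`COC(=O)C[C:3](=[CH2:8])[CH2:7][S:2][C:1]#[N:5]>>COC(=O)C[C:3]([CH2:8][N:5]=[C:1]=[S:2])=[CH2:7]`

The pair shown is made of two reactions of a single class: from left to right as drawn, a [3,3]-sigmatropic rearrangement of an allylic cyanate or thiocyanate to an isocyanate or isothiocyanate each time.

One group separates the two structures: the phenoxy member carries a phenoxy group on C3 where the (methoxycarbonyl)methyl member carries a (methoxycarbonyl)methyl group. On the left-hand side each reaction has a thiocyanate: C7 is a methylene bonded to S2, S2 is bonded to C1, and C1 has a triple bond to N5. C3 has a double bond to the methylene end C8. On the right-hand side each reaction has an isothiocyanate: N5 is bonded to C8, and two double bonds link N5, C1 and S2 in a row. For both members the right-hand side has the new bond N5-C8, and S2-C7 is gone. C1-S2 rises to a double bond, and N5-C1, triple on the left, is double on the right. C7-C3 rises to a double bond, and C3-C8 drops to a single bond. In the phenoxy member the group is joined to C3 through its oxygen atom; in the (methoxycarbonyl)methyl member it is joined through its methylene carbon, which also bears the ester carbon. The group therefore stands directly on an atom whose bonds change, on both sides of each reaction.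

Lower means further towards the negative; at 1.0 kcal/mol or less apart, two reaction energies are too close to call; neither the kind of energy nor the medium changes: each number is an electronic reaction energy in the gas phase; the structures of reactants and products were optimised once, at B3LYP-D3(BJ)/def2-SVP, and both levels use them; for both members the reaction energy is taken between the reactant and the product, each at its lowest located minimum, right-hand side less left-hand side.

At B3LYP/def2-SVP the reaction energy of the phenoxy member is -13.5 kcal/mol and that of the (methoxycarbonyl)methyl member -11.2 kcal/mol; the phenoxy member's reaction energy is the lower of the two, by 2.3 kcal/mol.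

The phenoxy member has a reaction energy of -12.0 kcal/mol at B3LYP-D3(BJ)/def2-SVP, the (methoxycarbonyl)methyl member one of -11.7 kcal/mol; neither is named as the lower, since 0.3 kcal/mol is too close to call.

The (methoxycarbonyl)methyl member's reaction energy less the phenoxy member's equals the energy of an exchange on paper, in which the (methoxycarbonyl)methyl member's reaction runs forwards and the phenoxy member's backwards.

The shifts from B3LYP/def2-SVP to B3LYP-D3(BJ)/def2-SVP are +1.5 kcal/mol (the phenoxy member) and -0.5 kcal/mol (the (methoxycarbonyl)methyl member); with its sign, the difference is +2.3 kcal/mol before and +0.3 kcal/mol after the change, 2.0 kcal/mol apart.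

For 206 pairs from 148 reactions of the class, one reaction energy shifts by 1.0 kcal/mol and a pair's difference by 0.7 kcal/mol (median sizes); in eight pairs out of ten the difference changes by 1.4 kcal/mol at most; of 144 pairs with a lower member at B3LYP/def2-SVP, that member is still the lower at B3LYP-D3(BJ)/def2-SVP in 125, the other one in none, and the call is too close in 19; this pair is part of that count.

For one more pair from the class, the difference at B3LYP/def2-SVP is kept as the estimate at B3LYP-D3(BJ)/def2-SVP, with 1.4 kcal/mol either way covering eight cases out of ten; the ranking is kept in 125 of 144 ranked pairs; the 0.7 kcal/mol of a difference compares with 1.0 kcal/mol for a reaction energy on its own: larger, though not double; the counts compare one setting with the other and give no verdict on either level.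

This pair: a change of 2.0 kcal/mol in the difference, outside the 1.4 kcal/mol that covers eight pairs in ten; at B3LYP/def2-SVP the lower reaction energy belongs to the phenoxy member; at B3LYP-D3(BJ)/def2-SVP the call is too close.

How often such an estimate holds was counted on some computed cases of the class; for further cases it may hold less often.

On the same geometries the more reliable ωB97M-V/def2-TZVP gives reaction energies of -4.1 kcal/mol for the phenoxy member and -4.0 kcal/mol for the (methoxycarbonyl)methyl member.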